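Look with me at the reaction as drawn: `N#Cc1cccc(/[CH:1]=[CH:6]/[CH2:7][O:3][C:8]#[N:5])c1>>N#Cc1cccc([C@@H:1]([N:5]=[C:8]=[O:3])[CH:6]=[CH2:7])c1`. Which groups sit on the atoms that react? Start at C1, the alkene carbon at the aryl end of the chain. It carries one hydrogen and a benzene ring, and that ring has a cyano group meta to the chain. This cyano group is drawn the same on both sides of the arrow and has no label among the reacting atoms. Next to C1 stands C6, the other alkene carbon, with one hydrogen and no substituent. Then comes C7, a methylene carbon. What hangs on C7? The oxygen O3, and O3 is joined to C8, which is tied by a triple bond to the terminal nitrogen N5. The labelled atoms thus run in one chain from C1 through C6, C7, O3 and C8 to N5, with the aryl ring at the C1 end. And the product? There C1 carries the aryl ring, one hydrogen, the nitrogen N5 of an isocyanate group and a vinyl group made of C6 and C7, and the drawing gives C1 a defined configuration.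

As drawn, from left to right, this step is a [3,3]-sigmatropic rearrangement of an allylic cyanate or thiocyanate to an isocyanate or isothiocyanate.

What has to change between the two drawings? One bond forms: N5-C1, a new bond between the terminal nitrogen and the carbon that carries the aryl ring. One bond breaks: O3-C7 is lost, and the oxygen parts from the methylene carbon. Four other bonds change their order. C8-O3 rises to a double bond. C7-C6 rises to a double bond. C6-C1 drops to a single bond. N5-C8 goes from the triple bond of the reactant to a double bond, and the three atoms N5, C8 and O3 end as the isocyanate group on C1. At the saddle point the reacting atoms form a ring of six atoms: C1, C6, C7, O3, C8 and N5.

Counted from the minimum at the reactant end of the path, the energies are electronic, at B3LYP-D3(BJ)/def2-SVP in the gas phase; how far a bond has come is measured by the share made of its change in Wiberg bond order from end to end of the path. This step's barrier is 13.6 kcal/mol and its reaction energy -26.5 kcal/mol. The saddle point has N5-C1 at 2.48 Å (bond order 0.16) and O3-C7 at 2.08 Å (bond order 0.31). At the saddle point the two forming and breaking bonds have come 40% of their way on the mean; its class, 162 steps computed alike, has a median of 38%, with eight of ten from 34% to 41%: this step lies at the upper edge of that span, within a point of its end. Cut in two at their median reaction energy, -29.8 kcal/mol, these steps part so: the more downhill half has its saddle points at a median of 36%, the other half at 40%: in this class the bonds have come less far at the saddle points of the more downhill steps; this step is of the less downhill half. Its class beside two others computed alike, in the order of their median reaction energies; each gives that median and the median of how far the bonds have come at the saddle points: 258 steps of the kind a 1,3-dipolar cycloaddition of an azomethine ylide to an alkene: -43.0 kcal/mol, 27%; this step's own class, 162 steps: -29.8 kcal/mol, 38%; 333 steps of the kind a cheletropic loss of carbon monoxide from a cyclic ketone to a diene: +28.4 kcal/mol, 58%. Within 4 points of the median of this step's class: there lie eight of ten or more of its steps, and so much a next step of the class has to allow for; less far the more downhill that next step is.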